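A: The forecaster saw no number of the calculation. It saw the structures, the bonds that change, the level, the medium and what was asked. The step as drawn: `COC(OC)[C:7]1=[C:8](C#N)[C@H:4]2O[C@@H:3]1[CH:5]=[CH:1]2>>COC(OC)[C:7]#[C:8]C#N.o1[cH:4][cH:1][cH:5][cH:3]1`.

A: As drawn, from left to right, this step is a retro-Diels-Alder loss of an alkyne from a 7-oxanorbornadiene to a furan.

B: Read the drawing for me. What is joined to what?

A: On the left, C3 and C4 are the two bridgehead carbons, linked through the ring oxygen. C7 bears the dimethoxymethyl group and is bonded to C3. C8 bears the cyano group and is bonded to C4. C7 and C8 are drawn with a double bond, and so are C1 and C5. On the right stand the furan and an open chain with a triple bond between C7 and C8. The bonds that break are C4-C8 and C3-C7.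

B: What did the forecaster make of the height of the climb?

A: The forecaster reasoned that forming the furan ring would be a strong driving force. It expected that gain to keep the barrier down. It also expected the trade of two sigma bonds for a triple bond and a furan ring to give a small overall energy change. The forecaster expected a barrier set by that balance.

B: Would the two breaking bonds go alike?

A: The forecaster reasoned that they would differ. It thought the cyano group on C8 would stabilise developing negative charge and partial radical character on that carbon. C4-C8 should therefore be the more advanced bond and the more stretched at the transition state, and C3-C7 should lag behind it.

B: And the look of the transition state as a whole?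

A: The forecaster pictured both bonds stretched while the alkyne and the furan would still be unfinished. With the small energy change it expected, the transition state should sit in the middle of the path.

B: Now the calculation. What are the two ends of the step worth?

A: The level is ωB97M-V/def2-TZVP//B3LYP-D3(BJ)/def2-SVP in the gas phase and the energies are given in electronic energy, unless something else is named; a barrier is counted from the reactant at its lowest located minimum. For the whole step the calculation has a reaction energy in electronic energy between the separate, relaxed molecules of the two sides at ωB97M-V/def2-TZVP//B3LYP-D3(BJ)/def2-SVP in the gas phase that comes to 21.2 kcal/mol. At this level, that is further uphill than the small overall energy change the forecaster expected.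

B: What kind of path joins them?

A: The path has a single stage, with a single imaginary frequency of 417i cm-1.

B: How high is it?

A: The climb comes out as a barrier of 40.1 kcal/mol in electronic energy above the reactant at its lowest located minimum at ωB97M-V/def2-TZVP//B3LYP-D3(BJ)/def2-SVP in the gas phase. The blind forecast of 28.0 kcal/mol for the barrier in electronic energy above the reactant at its lowest located minimum at ωB97M-V/def2-TZVP//B3LYP-D3(BJ)/def2-SVP in the gas phase came out 12.1 kcal/mol too low.

B: Take the breaking bonds one at a time.

A: The path starts from a C4-C8 distance of 1.57 Å at the reactant end of the path and reaches a C4-C8 distance of 2.39 Å at the transition state. The forecast of 2.35 Å for C4-C8 came out 0.04 Å too short, which counts as a hit. The other bond goes from a C3-C7 distance of 1.55 Å at the reactant end of the path to a C3-C7 distance of 1.96 Å at the transition state. The forecast of 2.10 Å for C3-C7 came out 0.14 Å too long, which counts as a hit.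

B: How is the motion at the saddle point shared out?

A: C4-C8 makes up 33% of the stretching of the two breaking bonds in the imaginary mode, and C3-C7 makes up 67% of the stretching of the two breaking bonds in the imaginary mode.

B: What can the electrons add to the distances?

A: By bond order is meant the Wiberg bond order in the IAO basis, by charge the IAO charge, at B3LYP-D3(BJ)/def2-SVP. The bond order of C3-C7 at the transition state, 0.48, is larger than that of C4-C8, 0.27. Around the ring of the coming furan stand C4-C1 with a bond order of 1.35 at the transition state, C5-C3 with a bond order of 1.26 and C1-C5 with a bond order of 1.53. The chain of the coming alkyne shows C7-C8 with a bond order of 2.21.

B: Put those on a scale from one end of the path to the other.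

A: C4-C8 stands at 71% of its change in bond order, and C3-C7 stands at 50% of its change in bond order. At the transition state, C3-C7 is less advanced than C4-C8. The two breaking bonds have made 61% of their change in bond order on average at the transition state. As for where the saddle point sits along the path, the blind forecast that the transition state would be central does not hold: the transition state is late.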